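Let us put the step on the board: `O=C(C1[C@@H](C(C(OCCc2ccccc2)=O)=C(C)NC=1C)c1[c:6]([Cl:8])[nH]c(CC)n1)OC.C(C)C[NH2:1]>>O=C(C1[C@@H](c2nc([nH][c:6]2[NH2+:1]CCC)CC)C(C(=O)OC)=C(NC=1C)C)OCCc1ccccc1.[Cl-:8]`. We begin on the left side, with what stands around the reacting atoms. C6 belongs to a five-membered ring with two nitrogens, and it bears Cl8. One neighbour of C6 is the ring nitrogen that carries hydrogen. The other neighbour is a ring carbon that holds a six-membered nitrogen ring with two ester groups. N1 is the neutral amine nitrogen of the propylamine, with its propyl group and two hydrogens. On the right side, C6-N1 is a new bond and C6-Cl8 is lost. N1 there carries a formal positive charge, and Cl8 is a chloride anion.

As drawn, the step is an attack of a neutral amine at a chlorine-bearing heteroaryl carbon.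

How high is the saddle point between these two pictures? Is that height one number or several? What happens to it when we change the kind of energy, and what happens when we change the zero?

The measure is gas-phase electronic energy, from the isolated molecules, where nothing else is named. A neural network potential named OrbMol v2 provided both geometries and energies.

The calculation puts the step at a 34.7 kcal/mol barrier above the separated molecules, in electronic energy. The barrier is that of one initial conformer.

Now we go from the bare electronic energy to free energy. The treatment of low modes after Grimme gives each vibration an entropy between that of a harmonic oscillator and that of a free rotor, the softer the vibration the closer to the rotor, while zero-point energy and enthalpy stay harmonic. With that treatment the same saddle point stands at a 49.3 kcal/mol barrier above the separated molecules, in free energy (Grimme's treatment of low modes, 1 atm and 298 K). Put as a shift, on the scale of free energy, the barrier from the separate molecules is 14.6 kcal/mol higher than in electronic energy.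

Where do we place the zero: at the separated molecules, or at the minimum that the substrate and the propylamine form with each other? For that minimum, the free energy of the saddle point appears as a 43.7 kcal/mol barrier above the partners' complex, in free energy. Back in electronic energy, the computation shows a 42.2 kcal/mol barrier above the complex of the two partners, in electronic energy. The electronic barrier is 7.5 kcal/mol higher from the complex of the two partners than from the separate molecules.

And where does the step lead? The computation shows a reaction energy of -16.7 kcal/mol from the first minimum to the last, with the products together as an ion pair (the zero here is the complex, not the separate molecules), in electronic energy. The potential imitates ωB97M-V/def2-TZVPD. To agree with DFT on steps of this kind, the energy of the saddle point was lowered by three tenths of a kcal/mol.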